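`C[N:6](N)[C:8](C)(C)[C:7](=O)[OH:1]`

The question is what an amino group in place of the hydrogen on N6 does to the barrier and the transition state of the four-centre swap in the amino member `C[N:6](N)[C:8](C)(C)[C:7](=O)[OH:1]>>C[N:6](N)[C:7](=O)[C:8](C)(C)[OH:1]`, set beside the hydrogen member `C[NH:6][C:8](C)(C)[C:7](=O)[OH:1]>>C[NH:6][C:7](=O)[C:8](C)(C)[OH:1]`.

As drawn, N6 in both members carries a methyl group and is bonded to C8. C8 bears two methyl groups and the carboxyl carbon C7, which holds a carbonyl oxygen and the hydroxyl oxygen O1. The third group on N6 is an amino group in one member and a hydrogen in the other. The varied group thus sits directly on an atom that gains one bond and loses another. N6-C7 and C8-O1 form, C7-O1 and C8-N6 break, and the reacting atoms form a ring of four atoms at the transition state.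

The forecaster reasoned that the lone pair of the neighbouring amino nitrogen would make N6 a stronger nucleophile toward C7. It argued that the amino group would pull electron density from N6 and would make the bond to C8 easier to break. The forecaster concluded that both effects would give the amino member the lower barrier. It also guessed a size for the gap between the two barriers.

Energies are given in electronic energy at ωB97M-V/def2-TZVP//B3LYP-D3(BJ)/def2-SVP in the gas phase, unless something else is named, and a barrier is counted from the minimum at the reactant end of the path. Direction of the effect: the blind forecast that the amino member would have the lower barrier holds: the barrier in electronic energy above the minimum at the reactant end of the path at ωB97M-V/def2-TZVP//B3LYP-D3(BJ)/def2-SVP in the gas phase for the amino member, 76.5 kcal/mol, is lower than that for the hydrogen member, 78.7 kcal/mol. As for the size, the blind forecast of 2.0 kcal/mol for the gap by which the amino member would lie below the other, both barriers taken in electronic energy above the minimum at the reactant end of the path at ωB97M-V/def2-TZVP//B3LYP-D3(BJ)/def2-SVP in the gas phase, came out 0.2 kcal/mol too small, which counts as a hit. Read from one member to the other, the barrier in electronic energy above the minimum at the reactant end of the path at ωB97M-V/def2-TZVP//B3LYP-D3(BJ)/def2-SVP in the gas phase of the amino member lies 2.2 kcal/mol below that of the hydrogen member.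

What happens at the two transition states? By bond order is meant the Wiberg bond order in the IAO basis, by charge the IAO charge, at B3LYP-D3(BJ)/def2-SVP. The transition state is central in both members.

The amino group stands on N6. The bonds of N6 are the ones to ask about next, and of these C8-N6 is the bond that breaks. The share of its change in bond order that C8-N6 has made at the transition state of the amino member, 91%, is larger than that at the transition state of the hydrogen member, 82%. The atom itself comes next. On N6, the charge on N6 at the transition state of the amino member, -0.17 e, is more positive than that at the transition state of the hydrogen member, -0.39 e.

The forming bond N6-C7, the two bonds at O1 and the carbon C7 remain to be looked at. The two members are about the same in the share of its change in bond order that N6-C7 has made, the share of its change in bond order that C8-O1 has made, the share of its change in bond order that C7-O1 has made and the charge on C7, all at the transition state.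

Each member also has its own ordering of the bonds. C8-N6 is further along than C8-O1 at the transition state of the amino member, and at the transition state of the amino member, C7-O1 is less advanced than N6-C7. In the same way, at the transition state of the hydrogen member, C8-N6 is further along than C8-O1, and at the transition state of the hydrogen member, C7-O1 is less advanced than N6-C7.

Where the step ends is the remaining question for the two products. The reaction energy in electronic energy between the minima at the two ends of the path at ωB97M-V/def2-TZVP//B3LYP-D3(BJ)/def2-SVP in the gas phase for the amino member, 4.1 kcal/mol, is higher than that for the hydrogen member, -3.0 kcal/mol.

A second pair of barriers completes the answer. The calculation also has a barrier for the amino member of 74.7 kcal/mol in electronic energy above the minimum at the reactant end of the path at B3LYP-D3(BJ)/def2-SVP in the gas phase. Beside it stands a barrier for the hydrogen member of 77.3 kcal/mol in electronic energy above the minimum at the reactant end of the path at B3LYP-D3(BJ)/def2-SVP in the gas phase.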